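Looking at `[H]/N=[C:8](\[NH:6]C)[CH:3](N)[C:9]#N`, the forecaster thought at once of a four-center fragmentation, in which the cyano carbon would leave one neighbour of the amidine carbon and attach to the other. The forecaster pictured the reacting atoms as a four-membered ring at the transition state, and it reasoned that the cyano carbon would have to shift from side to side of that ring with its own triple bond kept intact. To the forecaster the orbital overlap in such a flat four-membered array should be poor, so the barrier was expected to stand above what simple pericyclic steps need. Two helpers were expected to bring it down somewhat. The forecaster argued that the amino group on the saturated carbon would feed electron density into the developing cumulated double bond and would steady positive character where the cyano carbon departs. It reasoned that the lone pair on the methyl-bearing nitrogen would help by attacking the nitrile carbon. The forecaster judged that these aids would not change the barrier dramatically, and it guessed a value on those grounds. On geometry, the forecaster expected both breaking bonds to be only partly severed at the transition state, with each stretched beyond a normal single bond. The forecaster concluded that the transition state would be central.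

Now my own reading of the drawing, for later. The whole step is `[H]/N=[C:8](\[NH:6]C)[CH:3](N)[C:9]#N>>N=[C:8]=[CH:3]N.C[NH:6][C:9]#N`. C8 is the amidine carbon; it is bonded to N6, which bears the methyl group, and to C3. C3 bears the amino group and the cyano carbon C9. Between reactant and products, N6-C9 forms, C3-C9 breaks and N6-C8 breaks. The products are `N=[C:8]=[CH:3]N` and `C[NH:6][C:9]#N`. The four reacting atoms C3, C8, N6 and C9 make up the ring at the saddle point.

Geometry next. At the saddle point the calculation gives 1.46 Å for N6-C9 and 2.13 Å for C3-C9 and 1.64 Å for N6-C8 at the transition state. A note on definitions ahead of the bond orders: bond orders are Wiberg bond orders in the IAO basis and charges are IAO charges, at B3LYP-D3(BJ)/def2-SVP on the data set's geometries. For the two breaking bonds the calculation finds that the bond order of C3-C9 at the transition state, 0.32, is smaller than that of N6-C8, 0.69. The new bond shows an N6-C9 bond order of 0.90 at the transition state, and the bond shared by C3 and C8 shows a C3-C8 bond order of 1.21. On how far each breaking bond has changed: C3-C9 stands at 68% of its change in bond order, and N6-C8 stands at 36% of its change in bond order. For the new bond, N6-C9 stands at 74% of its change in bond order. As an average, the three forming and breaking bonds have made 59% of their change in bond order on average. The charges in the ring come out as C3 with a charge of -0.23 e and C8 with a charge of 0.25 e. By these charges, the forecaster's guess of positive character at C3, where the cyano carbon departs, does not hold.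

Then the energies, with the convention noted once: energies are given in electronic energy at B3LYP-D3/TZVP in the gas phase, unless something else is named, and a barrier is counted from the reactant as the data set optimised it on its own. The RGD1 data set gives the energies, at B3LYP-D3/TZVP; ours, on the set's geometries, are the bond orders and charges, at B3LYP-D3(BJ)/def2-SVP; the set assigned the saddle point to this reaction with a trained classifier, and it reports no path followed from it at a DFT level. For the forward direction the calculation gives a barrier in electronic energy at B3LYP-D3/TZVP in the gas phase (above the reactant as the data set optimised it on its own) that comes to 87.6 kcal/mol. Between the two sides it gives a reaction energy of 43.3 kcal/mol in electronic energy at B3LYP-D3/TZVP in the gas phase (between the molecules of the two sides, each as the data set optimised it on its own). For the back reaction it gives a reverse barrier of 44.3 kcal/mol in electronic energy at B3LYP-D3/TZVP in the gas phase (above the separate products, each as the data set optimised it on its own).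

Item by item, for calibration. On the barrier: the blind forecast of 46.0 kcal/mol for the barrier in electronic energy at B3LYP-D3/TZVP in the gas phase (above the reactant as the data set optimised it on its own) lies 41.6 kcal/mol under the calculated value. On the bond from C3 to the cyano carbon: the blind forecast of 2.02 Å for C3-C9 at the transition state is 0.11 Å shorter than the calculated value and counts as a hit. On the bond from N6 to the amidine carbon: the forecast of 1.92 Å for N6-C8 is 0.28 Å longer than the calculated value. On the look of the transition state: the blind forecast that the transition state would be central holds: the transition state is central.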